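The bonds to settle in `C[CH:3]=[N+:1]=[N-:6].C[C:8]1=[CH:7]C(=O)OC1=O>>C[C@H:3]1[N:1]=[N:6][C@:8]2(C)C(=O)OC(=O)[C@H:7]12` are these: C3-C7 forms, N6-C8 forms, C3-N1 drops to a single bond, C7-C8 drops to a single bond, and no bond breaks outright. The molecule that brings the nitrogens is diazoethane, a diazo compound with a chain of three atoms at its reacting end. C3 carries a methyl group and one hydrogen and is double-bonded to the central nitrogen N1, which bears the formal plus charge, while the terminal nitrogen N6 bears the formal minus charge. The other molecule is a cyclic anhydride, a five-membered ring with one ring oxygen between two carbonyl groups. The remaining two ring atoms are the alkene carbons. C7 carries a hydrogen and C8 a methyl group, and each is bonded to one of the carbonyl carbons. The product has a new five-membered ring made of two nitrogens and three carbons. That ring runs through C3, N1, N6, C8 and C7 and shares its C7 and C8 edge with the anhydride ring. C3, C7 and C8 are now saturated carbons, and N1 and N6 are joined by a double bond and carry no formal charge.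
For this reaction's class there is a card (a summary in numbers, counted over reactions of one class), made from 39 reactions that we computed ourselves; as drawn, each is a 1,3-dipolar cycloaddition of a diazo compound to an alkene; these reactions all pair a diazo compound with an (E)-1,2-disubstituted alkene, a (Z)-1,2-disubstituted or trisubstituted alkene, a cyclopropene, or a doubly activated cyclic alkene; they have 9 to 12 non-hydrogen atoms in all. Measured from the separated molecules, every barrier here is an electronic energy at ωB97M-V/def2-TZVP//B3LYP-D3(BJ)/def2-SVP in the gas phase. Eight of ten barriers of the card lie between 6.7 kcal/mol and 15.2 kcal/mol; the median is 10.6 kcal/mol. For a member left out, the estimate by the others' median lies 2.9 kcal/mol from its calculated barrier on the mean; it comes within two kcal/mol for 38% of the members. The other members' median gives this reaction 10.9 kcal/mol. 6.8 kcal/mol is the barrier from this reaction's own calculation. Held against the range that eight in ten of the card's barriers fill, this barrier lies at its lower edge, within 0.1 kcal/mol of that end. The estimate came out 4.1 kcal/mol too high, a miss larger than the card's mean error of 2.9 kcal/mol. At the saddle point, for C3-C7 the card's middle eight tenths run from 2.13 Å to 2.32 Å, the card's estimate is 2.23 Å, the calculated length 2.17 Å; for N6-C8 the card's middle eight tenths run from 2.16 Å to 2.43 Å, the card's estimate is 2.30 Å, the calculated length 2.34 Å.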